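What sits at the reacting atoms as drawn? In `[H]/N=[C:5](\N)[N:1](C)N`, C5 carries a doubly bonded imino nitrogen with its hydrogen, an amino group and N1, which places three nitrogens around C5. N1 is bonded to C5, to a methyl group and to a second amino group, and it bears no hydrogen. The partner `[CH4:7]` is methane, in which C7 bears H7 and three further hydrogens. Both molecules are neutral, with no formal charge on any atom. The step as drawn is `[H]/N=[C:5](\N)[N:1](C)N.[CH4:7]>>[H]/N=[C:5](\N)[CH3:7].C[NH:1]N`.

The steps classed with this one are steps that start from two molecules, taken from a public data set and computed anew; they share one pattern of bonds with it: a carbon-carbon bond forms, a hydrogen-nitrogen bond forms, a carbon-hydrogen bond breaks and a carbon-nitrogen bond breaks. Of a structure only the changing bonds, and which of them have an atom in common, decide on membership; 10 non-hydrogen atoms is the largest member's size.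

Which bonds change, and between which atoms? C7-C5 forms and N1-H7 forms, while H7-C7 breaks and N1-C5 breaks. Two carbons, one nitrogen and one hydrogen are the reacting atoms, and at the saddle point they form a ring of four atoms.

What is new in the products? In `[H]/N=[C:5](\N)[CH3:7]`, C5 now bears C7 as a methyl group, and two nitrogens remain on it. In `C[NH:1]N`, N1 now bears the former H7 in place of its bond to C5.

Gas phase, electronic energies, barriers from the separated molecules; the geometries come from B3LYP-D3(BJ)/def2-SVP.

This step's barrier reads 84.7 kcal/mol at B3LYP/def2-SVP and 79.1 kcal/mol at B3LYP-D3(BJ)/def2-SVP, a move by -5.6 kcal/mol. The class's own record, 130 steps computed alike: a median move of -6.1 kcal/mol, eight of ten from -7.7 kcal/mol to -4.8 kcal/mol: this step lies inside that span. For a next step of this class computed alike, add the class's median to its barrier at B3LYP/def2-SVP and allow 1.6 kcal/mol either way for the barrier at B3LYP-D3(BJ)/def2-SVP: of the steps counted, eight of ten or more bear that out. With nothing added this step's barriers at B3LYP/def2-SVP and at B3LYP-D3(BJ)/def2-SVP lie 5.6 kcal/mol apart; adding the median gives 78.6 kcal/mol and leaves 0.5 kcal/mol: within the allowance. This step belongs to the 130 steps counted.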